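Let us open with the frontier orbitals of the two molecules in this reaction: `O=[N+]([O-])c1cccc(C[C:9]#[CH:6])c1.Cl[B:4](Cl)[Cl:1]>>O=[N+]([O-])c1cccc(C/[C:9](=[CH:6]/[B:4](Cl)Cl)[Cl:1])c1`. Partner A is `[CH:6]#[C:9]Cc1cccc([N+](=O)[O-])c1`, which bears C6 and C9, and partner B is `Cl[B:4](Cl)[Cl:1]`, which bears Cl1 and B4. Which orbitals can meet? For one pairing, the calculation places the HOMO of partner A at -7.5 eV at B3LYP-D3(BJ)/def2-SVP and the LUMO of partner B at -1.5 eV at B3LYP-D3(BJ)/def2-SVP. For the opposite pairing, it has the HOMO of partner B at -8.6 eV at B3LYP-D3(BJ)/def2-SVP and the LUMO of partner A at -2.6 eV at B3LYP-D3(BJ)/def2-SVP. Side by side, the gap from the HOMO of partner A to the LUMO of partner B at B3LYP-D3(BJ)/def2-SVP, 6.0 eV, and the gap from the HOMO of partner B to the LUMO of partner A at B3LYP-D3(BJ)/def2-SVP, 6.0 eV, are about the same.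

The step drawn here, read from left to right, is a haloboration of an alkyne, boron and the halogen adding to one side over four centres.

Now read the drawing with me. C6 is the end carbon of the alkyne and carries its hydrogen. C9 carries the methylene group that leads to the ring with the nitro group. B4 carries three chlorine atoms, and Cl1 is the one that leaves it for C9. What has to change? C6-B4 forms, C9-Cl1 forms, and B4-Cl1 breaks. You now have two questions to ask: how far has each of these bonds come at the transition state, and which partner gives up electrons on the way there?

Take the geometry to begin with. The charges are IAO charges and the bond orders are of Wiberg's kind, in the IAO basis, at B3LYP-D3(BJ)/def2-SVP. The saddle point shows lengths of 1.66 Å for C6-B4 and 2.47 Å for C9-Cl1 and 1.95 Å for B4-Cl1 at the transition state. For comparison, the calculation starts from B4-Cl1 measuring 1.75 Å at the reactant end of the path. And the progress of each bond? C6-B4 has made 68% of its change in bond order at the transition state, and C9-Cl1 has made 23% of its change in bond order. For the bond that breaks, B4-Cl1 has made 35% of its change in bond order. Which of the two new bonds has come further? C6-B4 is further along than C9-Cl1 at the transition state. Where on the path are you, then? This is a central transition state.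

And the electrons? Partner A has given up 0.36 e of charge at the transition state, and partner B has taken up 0.36 e of charge at the transition state.

Now turn to the energies. The setting, unless another is named: electronic energy, PBE0-D3(BJ)/def2-TZVP//B3LYP-D3(BJ)/def2-SVP, the gas phase, with a barrier measured from the complex of the two partners. What does it cost to bend each partner into shape? The electronic distortion energy of partner A at B3LYP-D3(BJ)/def2-SVP in the gas phase, 18.6 kcal/mol, is smaller than that of partner B, 30.3 kcal/mol. Against that cost stands an electronic interaction energy of -40.8 kcal/mol between the two distorted partners at the transition state at B3LYP-D3(BJ)/def2-SVP in the gas phase. How high is the climb? In the calculation it comes out as a 13.5 kcal/mol barrier at PBE0-D3(BJ)/def2-TZVP//B3LYP-D3(BJ)/def2-SVP in the gas phase, in electronic energy, above the complex of the two partners. Where does the step end? The calculation closes the path with a reaction energy of -20.1 kcal/mol at PBE0-D3(BJ)/def2-TZVP//B3LYP-D3(BJ)/def2-SVP in the gas phase, in electronic energy, between the minima at the two ends of the path.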